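How far apart do two kinds of calculation put the barrier of this step, and what should I allow for on a next step of its class?

Take it slowly, and look at what sits on the reacting atoms in the drawing of the step: `[O:3]=[CH2:8].[H]/N=[C:7](/C)[NH:9]C#N>>[H]/N=[C:7](/C)[O:3][CH2:8][NH:9]C#N`. What is called its class here: steps of two public data sets, computed anew, whose bonds form, break and change in order between the same elements and in the same pattern as this one's.

One partner is formaldehyde: C8 carries two hydrogens and a double bond to O3, and O3 carries nothing further. The other partner is an amidine with a cyano group on one of its nitrogens. Its carbon C7 bears a methyl group, an imine nitrogen with one hydrogen on it, and N9. N9 bears one hydrogen and the cyano group, which is attached through its carbon. The methyl group and the cyano group have no bond among those that change. The imine nitrogen stays double-bonded to C7 on both sides of the arrow, and the hydrogen on N9 stays on N9, so no hydrogen moves in this step.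

The reacting atoms are C7, N9, C8 and O3. The bond N9-C7 breaks. C8-N9 is a new bond, C7-O3 is a new bond, and C8-O3 drops to a single bond. That makes two bonds that form, one that breaks and one that changes its order. At the saddle point these four atoms form a ring of four atoms. In the product, C7 bears the methyl group, the imine nitrogen and O3, while C8 is a methylene carbon with O3 on one side and N9 on the other.

Counted from the separated molecules: electronic energies, gas phase, geometries from B3LYP-D3(BJ)/def2-SVP throughout. The barrier of this step: 48.3 kcal/mol at M06-2X/def2-TZVP; 48.3 kcal/mol at ωB97M-V/def2-TZVP; the move, 0.0 kcal/mol. Of its class 121 steps are computed alike: for them that move has a median of -1.0 kcal/mol, and eight of ten lie between -2.4 kcal/mol and -0.1 kcal/mol: this step lies over the upper end of that span. Add the class's median to a barrier at M06-2X/def2-TZVP: in eight of ten or more of these steps the sum lay within 1.4 kcal/mol of the barrier at ωB97M-V/def2-TZVP; on a next step of the class allow for as much. This step's own sum, 47.3 kcal/mol, misses its barrier at ωB97M-V/def2-TZVP by 1.0 kcal/mol: within the allowance; the allowance is the longer of the span's two sides, so a step beyond the span's nearer end can still lie within the allowance; with nothing added the two barriers lie 0.0 kcal/mol apart; this step is itself among the 121 steps counted.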